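`COC/[N:2]=[C:6](\C)[O:1][C:9](C)=O>>COC[N:2]([C:6](C)=[O:1])[C:9](C)=O`

`C[C:9](=O)[O:1]/[C:6](C)=[N:2]/c1cccc(Cl)c1>>C[C:9](=O)[N:2](c1cccc(Cl)c1)[C:6](C)=[O:1]`

The two reactions shown share their class: either one, taken from left to right as drawn, is a Mumm rearrangement.

The single change between the two structures is the group on N2: a methoxymethyl group in the methoxymethyl member, a 3-chlorophenyl group in the 3-chlorophenyl member. The left-hand side of each reaction is one molecule in which N2 is doubly bonded to C6. C6 also carries a methyl group and O1, and O1 is bonded to C9, the carbonyl carbon of an acetyl group. The right-hand side is again one molecule, in which N2 carries two acetyl groups, one through C6 and one through C9. In both members, the right-hand side has the new bond N2-C9, and O1-C9 is lost. C6-N2 drops to a single bond, and C6-O1 rises to a double bond. The varied group is on N2 on both sides, and so on an atom whose bonds change. In the methoxymethyl member it is attached through its methylene carbon, which bears the ether oxygen. In the 3-chlorophenyl member it is attached through a ring carbon, and the chlorine is on the ring position meta to that carbon.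

The four reaction energies are computed at B3LYP-D3(BJ)/def2-SVP for the gas phase; the four numbers rest on the structures optimised at B3LYP-D3(BJ)/def2-SVP, on which the harmonic frequencies are computed at the same level; reaction energies are ranked with their signs, the more negative being the lower, and not ranked at 1.0 kcal/mol or less apart; either member's reaction energy is a difference between the reactant and the product, each at its lowest located minimum: right-hand side less left-hand side; each free energy is that of ideal gases at 1 atm and 298.15 K.

For the reaction energy in electronic energy the calculation returns -20.4 kcal/mol for the methoxymethyl member and -13.8 kcal/mol for the 3-chlorophenyl member; the difference comes to 6.6 kcal/mol, and the lower value belongs to the methoxymethyl member.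

The methoxymethyl member has a reaction energy of -18.0 kcal/mol in free energy, the 3-chlorophenyl member one of -12.3 kcal/mol; the difference comes to 5.7 kcal/mol, and the lower value belongs to the methoxymethyl member.

The difference, the 3-chlorophenyl member's reaction energy less the methoxymethyl member's, is itself a reaction energy: that of a formal exchange, the 3-chlorophenyl member's reaction run forwards and the methoxymethyl member's run backwards.

The step from electronic energy to free energy changes the reaction energy of the methoxymethyl member by +2.4 kcal/mol and that of the 3-chlorophenyl member by +1.5 kcal/mol; the difference was +6.6 kcal/mol and becomes +5.7 kcal/mol: a change of 0.9 kcal/mol.

The count for this class covers 136 pairs built from 109 reactions: the median shift of a reaction energy is 1.6 kcal/mol in size, the median change of a difference 0.6 kcal/mol; eight in ten differences change by 1.0 kcal/mol or less; 96 pairs can be ranked in electronic energy, and in free energy the ranking is unchanged in 91, reversed in none and lost, as too close, in 5; this pair is part of that count.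

For a pair of the class that was not counted, estimate the difference in free energy by the one in electronic energy; eight times out of ten the two lie within 1.0 kcal/mol; the lower member stays the lower in 91 of 96 pairs that can be ranked; for a single reaction energy the median shift is 1.6 kcal/mol, two times the difference's 0.6 kcal/mol or more; whether the harmonic treatment is right in itself, these counts do not say.

This pair's own difference changes by 0.9 kcal/mol between the two settings, within the rule's 1.0 kcal/mol; and the methoxymethyl member keeps the lower reaction energy from electronic energy to free energy.

How often such an estimate holds was counted on some computed cases of the class; for further cases it may hold less often.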